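In `[N-:8]=[N+:6]=[O:3].COC(=O)[C:7]1=[CH:9]C(=O)C=CC1=O>>COC(=O)[C@@:7]12C(=O)C=CC(=O)[C@@H:9]1[O:3][N:6]=[N:8]2`, the ester group sits directly on C7, one end of the ring double bond C9-C7, and a ring carbonyl carbon stands next to C7 as well; C9, at the other end of that bond, bears one hydrogen and likewise has a ring carbonyl carbon as a neighbour. The step drawn here, read from left to right, is a 1,3-dipolar cycloaddition of nitrous oxide to an alkene. The quinone `COC(=O)[C:7]1=[CH:9]C(=O)C=CC1=O` is a six-membered carbon ring with two ketone carbonyl groups opposite each other, two carbon-carbon double bonds between them, and a methyl ester on C7. Nitrous oxide `[N-:8]=[N+:6]=[O:3]` is a chain of three atoms with N6 in the middle, double-bonded to both N8 and O3; as drawn, N6 carries a formal positive charge and N8 a formal negative charge. Two bonds form: O3-C9 joins the oxygen end of the chain to the hydrogen-bearing alkene carbon, and N8-C7 joins the nitrogen end to the ester-bearing alkene carbon. C9-C7 drops to a single bond, and O3-N6 drops to a single bond. New in the product `COC(=O)[C@:7]12[N:8]=[N:6][O:3][C@H:9]1C(=O)C=CC2=O` is a five-membered ring of C7, C9, O3, N6 and N8, fused to the six-membered ring through C9-C7; it contains a nitrogen-nitrogen double bond and carries no formal charge. C7 now bears N8 beside its ester group, and C9 bears O3 beside its hydrogen. Geometries from B3LYP-D3(BJ)/def2-SVP; on them electronic energies in the gas phase, barriers from the separated molecules. At B3LYP/def2-SVP this step's barrier is 32.3 kcal/mol, at B3LYP-D3(BJ)/def2-SVP 26.1 kcal/mol: a move by -6.2 kcal/mol. Eight of ten of the 79 steps of its class computed alike show a move between -6.5 kcal/mol and -4.7 kcal/mol, with a median of -5.7 kcal/mol: this step lies inside that span. For a next step of this class computed alike, add the class's median to its barrier at B3LYP/def2-SVP and allow 1.0 kcal/mol either way for the barrier at B3LYP-D3(BJ)/def2-SVP: of the steps counted, eight of ten or more bear that out. Taken as it is, this step's barrier at B3LYP/def2-SVP misses the one at B3LYP-D3(BJ)/def2-SVP by 6.2 kcal/mol; the class's median added gives a sum of 26.6 kcal/mol, 0.5 kcal/mol away: within the allowance. This step belongs to the 79 steps counted.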